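`C[Si](C)(C)O[C@@H:8]1[CH:6]=[CH:5][C:4]1=O>>C[Si](C)(C)O/[CH:8]=[CH:6]\[CH:5]=[C:4]=O`

`O=[C:4]1[CH:5]=[CH:6][C@H:8]1c1ccncc1>>O=[C:4]=[CH:5]/[CH:6]=[CH:8]\c1ccncc1`

One class holds both reactions shown: taken from left to right as drawn, either one is an electrocyclic ring opening of a cyclobutenone to a vinylketene.

The trimethylsiloxy member and the 4-pyridyl member start from one shared core: a four-membered ring with a ketone and a carbon-carbon double bond in it. In that ring C4 is the ketone carbon, C5 and C6 are the alkene carbons, and C8 is the saturated carbon, bonded to C4 and C6, with one hydrogen and the group on it. On the right-hand side of both reactions the ring is gone, and an open chain of the same four carbons stands in its place. C4-C8 breaks. C4-C5 rises to a double bond, C5-C6 drops to a single bond, and C6-C8 rises to a double bond. C4 thus carries two double bonds on the right-hand side, one to its oxygen and one to C5.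

The one group that differs is the group on C8. In the trimethylsiloxy member it is joined to C8 through its oxygen, and the silicon with its three methyl groups lies one atom out from there. In the 4-pyridyl member it is joined to C8 through the ring carbon opposite the pyridine nitrogen. On both sides the group stands directly on an atom whose bonds change: on the left-hand side on a ring atom, on the right-hand side on the alkene carbon at the end of the chain opposite C4.

For both members the reaction energy is taken between the reactant and the product, each at its lowest located minimum, right-hand side less left-hand side; the structures of reactants and products were optimised once, at B3LYP-D3(BJ)/def2-SVP, and both levels use them; two reaction energies within 1.0 kcal/mol of each other are too close to call; otherwise the more negative one is named as the lower; what is compared throughout is the electronic reaction energy in the gas phase.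

For the reaction energy at B3LYP/def2-SVP the calculation returns -9.9 kcal/mol for the trimethylsiloxy member and -9.5 kcal/mol for the 4-pyridyl member; the two differ by 0.4 kcal/mol: too close to call.

The trimethylsiloxy member's reaction energy at B3LYP-D3(BJ)/def2-SVP amounts to -10.7 kcal/mol, the 4-pyridyl member's to -9.0 kcal/mol; the difference comes to 1.7 kcal/mol, and the lower value belongs to the trimethylsiloxy member.

The difference, the 4-pyridyl member's reaction energy less the trimethylsiloxy member's, is itself a reaction energy: that of a formal exchange, the 4-pyridyl member's reaction run forwards and the trimethylsiloxy member's run backwards.

As the level changes, the trimethylsiloxy member's reaction energy shifts by -0.8 kcal/mol, the 4-pyridyl member's by +0.5 kcal/mol; that takes the difference from +0.4 kcal/mol to +1.7 kcal/mol: a change of 1.3 kcal/mol.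

For 350 counted pairs from 307 reactions of the class, this change of level shifts a reaction energy by 0.6 kcal/mol and the difference within a pair by 0.4 kcal/mol, median sizes; in eight pairs out of ten the difference changes by at most 0.8 kcal/mol; a lower member is named at B3LYP/def2-SVP in 253 pairs; at B3LYP-D3(BJ)/def2-SVP that member stays lower in 238, gives way in none, and the call is too close in 15; the pairs counted for the class include this pair.

For a pair of the class that was not counted, take the difference as it stands at B3LYP/def2-SVP and use that value at B3LYP-D3(BJ)/def2-SVP: eight pairs out of ten stay within 0.8 kcal/mol; of the 253 ranked pairs the ranking survives in 238; single reaction energies are shifted more, but less than twice as much: 0.6 kcal/mol against 0.4 kcal/mol in the median; whether either level is right in itself, these counts do not say.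

Held against that rule, this pair's difference changes by 1.3 kcal/mol, outside the rule's 0.8 kcal/mol; the call is too close at B3LYP/def2-SVP; at B3LYP-D3(BJ)/def2-SVP the lower reaction energy belongs to the trimethylsiloxy member.

How often such an estimate holds was counted on some computed cases of the class; for further cases it may hold less often.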